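In the substrate `c1c(c(ncc1)-c1ccc(cc1Cl)Cl)[CH:7]=[O:11]`, C7 is the aldehyde carbon: it is double-bonded to O11 and sits on a pyridine ring, next to the ring carbon that carries the dichlorophenyl group. In the cyclohexanone proline enamine `C1CCC[C:5](=[CH:4]1)[N:8]1[C@@H](CCC1)[C:9](=O)[OH:1]`, C4 is double-bonded to C5, and C5 carries N8, the nitrogen of the proline ring. The ring carbon next to N8 carries the carboxylic acid group, with C9, O1 and H1. The reaction as drawn is `[O:11]=[CH:7]c1c(-c2c(cc(cc2)Cl)Cl)nccc1.[C:5]1(=[CH:4]CCCC1)[N:8]1[C@@H](CCC1)[C:9]([OH:1])=O>>c1(Cl)cc(ccc1-c1c(cccn1)[C@@H:7]([OH:11])[C@@H:4]1/[C:5](=[N+:8]2\[C@@H](CCC2)[C:9](=O)[O-:1])CCCC1)Cl`. Two bonds form, C7-C4 and O11-H1, and H1-O1 breaks. C5-C4 turns into a single bond, N8-C5 becomes double, and O11-C7 becomes a single bond. The product carries a positive formal charge on N8 and a negative one on O1.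

In kind, the step is an addition of a proline enamine to an aldehyde.

How high is the saddle point of this step? And which number deserves the name of barrier, when one saddle point can be quoted in different kinds of energy and against different zeros?

One convention comes first: counting starts at the isolated molecules, in gas-phase electronic energy, unless noted. OrbMol v2 (a neural network potential) gave both geometries and energies.

The calculation gives the step a 4.9 kcal/mol barrier, in electronic energy, above the isolated molecules. What happens to this figure in another kind of energy? The treatment of low modes after Grimme gives each vibration an entropy between that of a harmonic oscillator and that of a free rotor, the closer to the rotor the softer the vibration, while zero-point energy and enthalpy stay harmonic. With that treatment, the barrier from the separated molecules climbs by 15.7 kcal/mol once free energy (1 atm, 298 K, low modes after Grimme) takes the place of electronic energy. Next comes a 20.6 kcal/mol barrier, in free energy, above the separate molecules. The path began from a single starting conformer.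

From where is the barrier counted? Two partners offer two zeros, and from the two partners' complex the electronic barrier is 11.4 kcal/mol higher than from the separate molecules. The calculation gives a 16.3 kcal/mol barrier, in electronic energy, above the two partners' complex. Beside it stands a 17.0 kcal/mol barrier, in free energy, above the complex of the two partners.

Where does the step lead? The step has a reaction energy of -0.5 kcal/mol, in electronic energy, between the path's two minima (the zero here is the complex, not the isolated molecules). The potential approximates ωB97M-V/def2-TZVPD. The energy of the saddle point was lowered by three tenths of a kcal/mol, a shift fitted to DFT on like steps.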